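Student: What actually happens when this four-membered ring comes apart, and where does it end up?

Tutor: Begin with the drawing, `CC(=O)O[C@:9]1(C)[CH:4]=[CH:8][O:1]1>>CC(=O)O/[C:9](C)=[CH:4]/[CH:8]=[O:1]`, and the groups on the ring. C9 carries a methyl group and an acetoxy group, and it is bonded to O1 and C4 in the ring. C4 and C8 each carry one hydrogen, and they share the double bond of the ring. O1 links C8 back to C9. The ring has four atoms. On the right the ring is gone, and the methyl and acetoxy groups still sit on C9 of an open chain that ends in O1.

As drawn, from left to right, this step is a four-electron ring opening of a 2H-oxete.

Now go through the bonds as drawn. O1-C9 breaks, and no new bond appears between atoms that were apart. O1-C8 rises to a double bond. C4-C9 rises to a double bond. C8-C4 drops to a single bond.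

For the questions that come, bond orders are Wiberg bond orders in the IAO basis and charges are IAO charges, at B3LYP-D3(BJ)/def2-SVP. How long is O1-C9 at the saddle point? How far has its bond order moved by then, and where do the other three bonds stand? Does charge gather on O1 as it parts from C9? How high is the climb, and where does the step end?

Take the breaking bond. The calculation finds an O1-C9 distance of 1.47 Å at the reactant end of the path and an O1-C9 distance of 2.07 Å at the transition state. The optimised saddle point has an O1-C9 bond order of 0.37, and O1-C9 stands at 64% of its change in bond order. The other three bonds carry an O1-C8 bond order of 1.34, a C4-C9 bond order of 1.08 and a C8-C4 bond order of 1.56.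

Next, the charges on the two atoms that part. O1 carries -0.38 e on O1 at the reactant end of the path and -0.51 e on O1 at the transition state. C9 carries 0.43 e on C9 at the reactant end of the path and 0.42 e on C9 at the transition state.

As for its place between the ring and the open chain, the saddle point is late.

Now the energies. Unless something else is named, an energy here is an electronic energy at ωB97M-V/def2-TZVP on geometries from B3LYP-D3(BJ)/def2-SVP in the gas phase, and a barrier is counted from the minimum at the reactant end of the path. The calculation gives this step a barrier in electronic energy above the minimum at the reactant end of the path at ωB97M-V/def2-TZVP//B3LYP-D3(BJ)/def2-SVP in the gas phase that comes to 20.5 kcal/mol. The open chain `CC(=O)O/C(C)=C/C=O` closes the step with a reaction energy of -15.4 kcal/mol in electronic energy between the minima at the two ends of the path at ωB97M-V/def2-TZVP//B3LYP-D3(BJ)/def2-SVP in the gas phase.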